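The bonds to be made and broken in `COC(=O)c1ccc(/[N:6]=[CH:1]/[CH:2]=[CH:9]\[CH3:4])cc1>>COC(=O)c1ccc([NH:6]/[CH:1]=[CH:2]\[CH:9]=[CH2:4])cc1` are H4-N6, which forms, and H4-C4, which breaks. As drawn, from left to right, this step is a [1,5] sigmatropic shift of hydrogen from a methyl group, cis to the imine carbon and facing the lone pair of nitrogen, to the nitrogen of a 1-azadiene, giving a dienamine. The reactant is an imine: N6 is double-bonded to C1, and N6 also carries a benzene ring. That six-membered ring bears a methyl ester on the carbon opposite the one joined to N6. C1 carries one hydrogen and is joined to C2. C2 carries one hydrogen and is double-bonded to C9. C9 carries one hydrogen and the methyl carbon C4. C4 starts with three hydrogens, H4 among them, and H4 is the one that passes from C4 to N6, the two ends of the five-atom chain N6, C1, C2, C9, C4. Along that chain, C1-N6 drops to a single bond, C2-C1 rises to a double bond, C9-C2 drops to a single bond and C4-C9 rises to a double bond. The product is an isomer of the reactant, and neither molecule has a formal charge. What is new in it is the H4-N6 bond on a nitrogen that now holds three single bonds, to H4, C1 and the benzene ring, and a methylene end at C4, which keeps two hydrogens. The double bonds at C2-C1 and C4-C9 are joined through C9-C2, a diene that bears the nitrogen on C1. On geometries from B3LYP-D3(BJ)/def2-SVP throughout: electronic energies in the gas phase, with barriers from the reactant at its lowest located minimum. This step's barrier reads 27.2 kcal/mol at B3LYP/def2-SVP and 25.8 kcal/mol at B3LYP-D3(BJ)/def2-SVP, a move by -1.4 kcal/mol. Its class, 193 steps computed alike, has a median of -0.7 kcal/mol for that change, with eight of ten from -1.4 kcal/mol to -0.4 kcal/mol: this step lies at the lower edge of that span. The barrier at B3LYP-D3(BJ)/def2-SVP of a next step computed alike is estimated by its barrier at B3LYP/def2-SVP with the class's median added, give or take 0.7 kcal/mol: in eight of ten cases or more a counted step stayed within the allowance. By themselves this step's two barriers differ by 1.4 kcal/mol; with the median added the sum reads 26.5 kcal/mol and misses by 0.7 kcal/mol: within the allowance. The 193 steps counted include this step.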